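As drawn in the step `C/[CH:6]=[C:4](O)/[C:7](O)=[N:2]\N>>C[C@H:6]1[N:2](N)[C:7](O)=[C:4]1O`, a hydroxyl group sits on C4 and another on C7, an amino group sits on N2, and C6 bears a methyl group and one hydrogen. By its class are meant the steps of two public data sets, computed anew, that share its pattern of bonds formed, broken and changed in order between the same elements. The reactant is an open chain with no ring and no formal charge. Its backbone runs from the methyl carbon through C6, C4 and C7 to N2, and ends at the nitrogen of the amino group. Two double bonds lie in this backbone, one joining C6 to C4 and one joining C7 to N2, and the single bond C7-C4 links them. Both double bonds are drawn with a defined configuration. C4 and C7 carry no hydrogen: each is bonded to its hydroxyl oxygen and to its two neighbours in the chain. N2 also carries no hydrogen, and its two bonds go to C7 and to the amino nitrogen. C6 and N2 stand at the two ends of the stretch of four reacting atoms, and they share no bond in the reactant. In this step C6-N2 forms. C4-C6 drops to a single bond, C7-N2 drops to a single bond, and C7-C4 rises to a double bond. Nothing is lost from the molecule, no bond breaks, and each hydroxyl group stays on its carbon. At the saddle point the reacting atoms form a ring of four atoms. The product holds a new four-membered ring of N2, C6, C4 and C7. In it, N2 bears the amino group beside its two ring bonds, and C6 is a stereocentre drawn with one configuration.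
Counted from the minimum at the reactant end of the path: electronic energies, gas phase, geometries from B3LYP-D3(BJ)/def2-SVP throughout. This step's barrier reads 61.9 kcal/mol at B3LYP/def2-SVP and 61.1 kcal/mol at B3LYP-D3(BJ)/def2-SVP, a move by -0.8 kcal/mol. That move has a median of -0.1 kcal/mol in its class (261 steps computed alike) and runs from -0.7 kcal/mol to +0.4 kcal/mol in eight of ten: this step lies under the lower end of that span. The class's median move, -0.1 kcal/mol, is small: what counts on a next step of this class computed alike is the allowance: the barrier at B3LYP/def2-SVP with the median added came within 0.6 kcal/mol of the barrier at B3LYP-D3(BJ)/def2-SVP in eight of ten or more of these steps. This step's own sum, 61.8 kcal/mol, misses its barrier at B3LYP-D3(BJ)/def2-SVP by 0.7 kcal/mol: more than the allowance; with nothing added the two barriers lie 0.8 kcal/mol apart; this step is itself among the 261 steps counted.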